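`Fc1c(F)c(F)c([CH:11]2[CH:2]=[CH:9][CH2:1][CH:7]=[CH:4]2)c(F)c1F>>Fc1c(F)c(F)c(-[c:11]2[cH:2][cH:9][cH:1][cH:7][cH:4]2)c(F)c1F.[H][H]`

`COC(=O)c1ccc([CH:11]2[CH:2]=[CH:9][CH2:1][CH:7]=[CH:4]2)cc1>>COC(=O)c1ccc(-[c:11]2[cH:2][cH:9][cH:1][cH:7][cH:4]2)cc1.[H][H]`

One class holds both reactions shown: taken from left to right as drawn, either one is a loss of dihydrogen from a cyclohexa-1,4-diene to an arene.

The pentafluorophenyl member and the 4-(methoxycarbonyl)phenyl member share one reacting ring, with the same labels on its atoms. On the left-hand side of each stands a single molecule, a six-membered carbocycle with two saturated ring carbons across from each other: C11, which bears H11 and the aryl group, and C1, which bears H1. The right-hand side of each holds two molecules: the arene, with the aryl group on C11, and dihydrogen. One bond is new as drawn, H11-H1, the bond of dihydrogen. Gone are H11-C11 and C1-H1. Within the ring, C11-C2, C11-C4, C9-C1 and C1-C7, single on the left-hand side, gain double-bond character on the right-hand side, where all six ring bonds are drawn alike. C2-C9 and C7-C4 are drawn as double bonds on the left-hand side and as arene ring bonds on the right-hand side. The one changed group is the aryl group: in the pentafluorophenyl member a benzene ring with fluorine on all five remaining positions, in the 4-(methoxycarbonyl)phenyl member a benzene ring with a methoxycarbonyl group across from the point of attachment. On both sides of each reaction this group sits directly on C11, an atom whose bonds change, and three ring bonds from C1.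

The same structures, those optimised at B3LYP-D3(BJ)/def2-SVP, are used at both levels; either member's reaction energy is a difference between the separate, relaxed molecules of the two sides: right-hand side less left-hand side; reaction energies are ranked with their signs, the more negative being the lower, and not ranked at 1.0 kcal/mol or less apart; neither the kind of energy nor the medium changes: each number is an electronic reaction energy in the gas phase.

At B3LYP/def2-SVP, -5.9 kcal/mol is computed as the reaction energy of the pentafluorophenyl member, -7.1 kcal/mol as that of the 4-(methoxycarbonyl)phenyl member; the 4-(methoxycarbonyl)phenyl member's reaction energy is the lower of the two, by 1.2 kcal/mol.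

The pentafluorophenyl member has a reaction energy of -3.8 kcal/mol at B3LYP-D3(BJ)/def2-SVP, the 4-(methoxycarbonyl)phenyl member one of -5.3 kcal/mol; the difference comes to 1.5 kcal/mol, and the lower value belongs to the 4-(methoxycarbonyl)phenyl member.

Run the 4-(methoxycarbonyl)phenyl member's reaction forwards and the pentafluorophenyl member's backwards, on paper: the energy of that exchange is the 4-(methoxycarbonyl)phenyl member's reaction energy less the pentafluorophenyl member's.

As the level changes, the pentafluorophenyl member's reaction energy shifts by +2.1 kcal/mol, the 4-(methoxycarbonyl)phenyl member's by +1.8 kcal/mol; the difference was -1.2 kcal/mol and becomes -1.5 kcal/mol: a change of 0.3 kcal/mol.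

The count for this class covers 107 pairs built from 71 reactions: this change of level shifts a reaction energy by 1.4 kcal/mol and the difference within a pair by 0.1 kcal/mol, median sizes; in eight pairs out of ten the difference changes by at most 0.3 kcal/mol; of 45 pairs with a lower member at B3LYP/def2-SVP, that member is still the lower at B3LYP-D3(BJ)/def2-SVP in 37, the other one in none, and the call is too close in 8; this pair was itself counted for the class.

If a pair is a new one of this class, the difference at B3LYP/def2-SVP is kept as the estimate at B3LYP-D3(BJ)/def2-SVP, with 0.3 kcal/mol either way covering eight cases out of ten; the ranking is kept in 37 of 45 ranked pairs; for a single reaction energy the median shift is 1.4 kcal/mol: at least twice a difference's 0.1 kcal/mol; the accuracy of either level is not what these counts test.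

The rule, applied to this pair, misses by 0.3 kcal/mol, within the 0.3 kcal/mol allowed; the 4-(methoxycarbonyl)phenyl member stays the lower member, at B3LYP/def2-SVP and at B3LYP-D3(BJ)/def2-SVP.

How often such an estimate holds was counted on some computed cases of the class; for further cases it may hold less often.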